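`O=[C:6]1[CH2:9][C:2](c2ccncc2)=[C:3](Cl)[CH2:1][O:7]1>>O=[C:6]=[O:7].Cl[C:3]([C:2](c1ccncc1)=[CH2:9])=[CH2:1]`

`CO[C:2]1=[C:3](Cl)[CH2:1][O:7][C:6](=O)[CH2:9]1>>CO[C:2]([C:3](Cl)=[CH2:1])=[CH2:9].O=[C:6]=[O:7]`

The two reactions drawn here belong to one class: read from left to right, each is a retro-hetero-Diels-Alder loss of carbon dioxide from a 3,6-dihydro-2-pyranone to a diene.

The single change between the two structures is the group on C2: the 4-pyridyl member carries a pyridine ring there, joined through the carbon opposite the ring nitrogen, and the methoxy member carries a methoxy group, joined through its oxygen. Everything else is shared. Each starting molecule is a cyclic ester with six atoms in the ring. Going round, the ring runs O7, C6, C9, C2, C3, C1 and back to O7. C6 is the carbonyl carbon, C9 and C1 are methylene carbons, and C2 and C3 share the ring double bond, with chlorine on C3. In both members C9-C6 breaks and C1-O7 breaks, and no new link is made between separate atoms. C2-C3 drops to a single bond, while C9-C2, C3-C1 and O7-C6 each rises to a double bond. The changed group sits on C2, an atom that keeps all its neighbours, and C2 is next to C9, one end of the breaking C9-C6 bond. The products are carbon dioxide, built from C6, O7 and the carbonyl oxygen, and a diene with the carbon chain C1, C3, C2, C9, chlorine on C3 and the changed group on C2.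

Both levels are asked on one set of geometries, optimised at B3LYP-D3(BJ)/def2-SVP; the two barriers have one kind of zero: the reactant at its lowest located minimum; electronic energy and the gas phase hold for every barrier here; no lower barrier is named where the two lie within 1.0 kcal/mol.

At M06-2X/def2-TZVP the barrier is 50.7 kcal/mol for the 4-pyridyl member and 38.1 kcal/mol for the methoxy member; the gap is 12.6 kcal/mol, and the lower barrier is the methoxy member's.

The 4-pyridyl member's barrier stands at 48.7 kcal/mol and the methoxy member's at 35.8 kcal/mol at ωB97M-V/def2-TZVP; the methoxy member's is the lower by 12.9 kcal/mol.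

Going from M06-2X/def2-TZVP to ωB97M-V/def2-TZVP, the barrier of the 4-pyridyl member moves by -2.0 kcal/mol, that of the methoxy member by -2.3 kcal/mol; the gap between the two, counted as the methoxy member's barrier less the 4-pyridyl member's, changes from -12.6 kcal/mol to -12.9 kcal/mol, by 0.3 kcal/mol.

Across 387 counted pairs of 306 reactions in this class, a single barrier moves by a median of 1.5 kcal/mol, the gap of a pair by a median of 0.2 kcal/mol, signs left aside; eight of ten gaps keep within 0.4 kcal/mol; of the 255 pairs whose gap is called at M06-2X/def2-TZVP, the order is kept at ωB97M-V/def2-TZVP by 243, turned round by none and too close to call for 12; this pair is one of those counted.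

Turning to a further pair of the class, the estimate of the gap at ωB97M-V/def2-TZVP is the gap at M06-2X/def2-TZVP, to within 0.4 kcal/mol in eight cases of ten; a single barrier is another matter: its median move, 1.5 kcal/mol, is at least twice the gap's, 0.2 kcal/mol; none of these numbers says how accurate either level is.

Worked on this pair: a move of 0.3 kcal/mol, within the 0.4 kcal/mol that eight of ten keep; and the order stands: the lower barrier is the methoxy member's at M06-2X/def2-TZVP and at ωB97M-V/def2-TZVP.

How often such an estimate holds was counted on some computed cases of the class; for further cases it may hold less often.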